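`[CH2:1]=[S+:9][O-:2].C[C:4]#[C:7]c1cccnc1`

Notes to self on this step, set down so that I can rebuild it from the drawing alone.

Start with what hangs on the reacting atoms. C1 is a bare methylene end with two hydrogens, double-bonded to S9. S9 carries the formal plus charge and O2 the formal minus charge, and O2 has no other substituent. S9 stands between C1 and O2, so those two are the ends of a three-atom chain. In the other reactant, C4 and C7 are the two carbons of the triple bond, and neither carries a hydrogen. C4 bears a methyl group. C7 bears a pyridine ring, joined through a ring carbon with one ring carbon between it and the nitrogen.

Written out, the step is `[CH2:1]=[S+:9][O-:2].C[C:4]#[C:7]c1cccnc1>>C[C:4]1=[C:7](c2cccnc2)[CH2:1][S:9][O:2]1`. As drawn, from left to right, this step is a 1,3-dipolar cycloaddition of a sulfine (a thiocarbonyl oxide) to an alkyne.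

Now compare the two sides. C1-C7 forms and O2-C4 forms, so two bonds form, and C1 is joined to the carbon with the pyridine ring while O2 is joined to the carbon with the methyl group. C1-S9 drops to a single bond. C7-C4 is drawn triple on the left and double on the right. The product is a five-membered ring holding one sulfur, one oxygen and three carbons. In it, C1 is a methylene between C7 and S9, and O2 is bonded to S9 and C4. The methyl group and the pyridine ring stay outside the ring.

Conventions for everything below: barriers are counted from the complex of the two partners; unless something else is named they are given in electronic energy, in the gas phase, at B3LYP-D3(BJ)/def2-SVP. Also, the charges are IAO charges and the bond orders are of Wiberg's kind, in the IAO basis.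

On to the path, from the reactant end. Look at the gap between C1 and C7 and the gap between O2 and C4. 3% into the stretch of the path in which the bonds change, the electronic energy at B3LYP-D3(BJ)/def2-SVP in the gas phase stands at 12.8 kcal/mol above the complex of the two partners; C1-C7 is 2.63 Å long (bond order 0.06), O2-C4 is 2.47 Å long (0.07).

Where does the transition state lie? The transition state comes at 36% of the stretch of the path in which the bonds change. How high is it? The climb comes out as a barrier in electronic energy above the complex of the two partners at B3LYP-D3(BJ)/def2-SVP in the gas phase that comes to 21.5 kcal/mol. Beside that stands a barrier in electronic energy above the complex of the two partners at ωB97M-V/def2-TZVP//B3LYP-D3(BJ)/def2-SVP in the gas phase that comes to 28.0 kcal/mol. How far have the bond changes come at that point? Judged by how far the bond changes have come, the transition state is early. The path has a single stage.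

Now back to C1 and C7, and to O2 and C4, with the two new bonds in view. 49% into the stretch of the path in which the bonds change, the electronic energy at B3LYP-D3(BJ)/def2-SVP in the gas phase stands at 18.2 kcal/mol above the complex of the two partners; C1-C7 is 2.04 Å long (bond order 0.55), O2-C4 is 2.03 Å long (0.46). At 49% of that stretch the path is not yet at its end: the energy there lies 73.1 kcal/mol above the minimum at the product end of the path. The calculation gives a reaction energy in electronic energy between the minima at the two ends of the path at B3LYP-D3(BJ)/def2-SVP in the gas phase that comes to -54.9 kcal/mol. Oxidised sulfur needs a larger basis than def2-SVP. This step's reaction energy is better taken from ωB97M-V/def2-TZVP, which on the same geometries gives -45.9 kcal/mol.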